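`Clc1cccc([C@@H:8]([CH3:3])[O:4][CH:7]=[O:6])c1`

The question is how high the barrier is for losing formic acid from this ester, and what that number counts.

C8 carries three groups that matter: the chlorophenyl ring, with its chlorine meta to C8, the methyl carbon C3, and the formate oxygen O4. O4 is joined to C7, and C7 bears the doubly bonded O6. H3 sits on C3. The step as drawn is `Clc1cccc([C@@H:8]([CH3:3])[O:4][CH:7]=[O:6])c1>>Clc1cccc([CH:8]=[CH2:3])c1.[O:4]=[CH:7][OH:6]`. As drawn, from left to right, this step is an ester pyrolysis (syn elimination of an acid from a carboxylic or carbonic ester). H3-O6 forms, while H3-C3 and C8-O4 break. C3-C8 rises to a double bond, O4-C7 rises to a double bond, and C7-O6 drops to a single bond. The reacting atoms form a ring of six atoms at the transition state.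

The forecaster reasoned that C8 would take up positive charge as C8-O4 breaks. The aryl ring and the methyl group should stabilise that charge. Conjugation of the new double bond with the ring should lower the transition state and the product alike. The meta chlorine should raise the barrier only slightly. The forecaster concluded that two bonds breaking in one concerted step should still cost real energy. For the overall step, the forecaster reasoned that the bonds made and lost should nearly balance in electronic energy. It expected the step to stay uphill even with the conjugation gained in the product.

Energies are given in electronic energy at ωB97M-V/def2-TZVP//B3LYP-D3(BJ)/def2-SVP in the gas phase, unless something else is named, and a barrier is counted from the reactant at its lowest located minimum. The calculation finds a 50.1 kcal/mol barrier in electronic energy above the reactant at its lowest located minimum at ωB97M-V/def2-TZVP//B3LYP-D3(BJ)/def2-SVP in the gas phase. The blind forecast of 38.0 kcal/mol for the barrier in electronic energy above the reactant at its lowest located minimum at ωB97M-V/def2-TZVP//B3LYP-D3(BJ)/def2-SVP in the gas phase lies 12.1 kcal/mol under the calculated value.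

The answer depends on the kind of energy. Zero-point energy comes first, with a 45.7 kcal/mol barrier in electronic energy with zero-point energy above the reactant at its lowest located minimum at ωB97M-V/def2-TZVP//B3LYP-D3(BJ)/def2-SVP in the gas phase.

The enthalpy of activation is the difference in heat content between the saddle point and the reactant, with vibrational and thermal terms included. The enthalpy entry is a 45.7 kcal/mol barrier in enthalpy above the reactant at its lowest located minimum at ωB97M-V/def2-TZVP//B3LYP-D3(BJ)/def2-SVP in the gas phase.

Free energy brings a 45.5 kcal/mol barrier in free energy (harmonic, 1 atm) above the reactant at its lowest located minimum at ωB97M-V/def2-TZVP//B3LYP-D3(BJ)/def2-SVP in the gas phase. At the geometry level, going from electronic energy to free energy (harmonic, 1 atm) at B3LYP-D3(BJ)/def2-SVP in the gas phase lowers the barrier, counted from the reactant at its lowest located minimum, by 4.6 kcal/mol. The treatment of low modes gives a 45.6 kcal/mol barrier in free energy (low modes after Grimme, 1 atm) above the reactant at its lowest located minimum at ωB97M-V/def2-TZVP//B3LYP-D3(BJ)/def2-SVP in the gas phase. Last comes the standard state, with a 45.5 kcal/mol barrier in free energy (harmonic, 1 M) above the reactant at its lowest located minimum at ωB97M-V/def2-TZVP//B3LYP-D3(BJ)/def2-SVP in the gas phase and a 45.6 kcal/mol barrier in free energy (low modes after Grimme, 1 M) above the reactant at its lowest located minimum at ωB97M-V/def2-TZVP//B3LYP-D3(BJ)/def2-SVP in the gas phase.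

The starting point of the count also matters. The minimum at the reactant end of the path is a zero of its own, and it gives a 47.0 kcal/mol barrier in electronic energy above the minimum at the reactant end of the path at ωB97M-V/def2-TZVP//B3LYP-D3(BJ)/def2-SVP in the gas phase.

The step leads to its products. The path has a reaction energy of 9.4 kcal/mol in electronic energy between the minima at the two ends of the path at ωB97M-V/def2-TZVP//B3LYP-D3(BJ)/def2-SVP in the gas phase. The geometry level has a reaction energy of 8.7 kcal/mol in electronic energy between the minima at the two ends of the path at B3LYP-D3(BJ)/def2-SVP in the gas phase. The calculation also has a reaction energy of 18.2 kcal/mol in electronic energy between the separate, relaxed molecules of the two sides at ωB97M-V/def2-TZVP//B3LYP-D3(BJ)/def2-SVP in the gas phase. The blind forecast of 8.0 kcal/mol for the reaction energy in electronic energy between the separate, relaxed molecules of the two sides at ωB97M-V/def2-TZVP//B3LYP-D3(BJ)/def2-SVP in the gas phase lies 10.2 kcal/mol under the calculated value.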